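`C[C-:3](C)[N+:8]#[CH:4].C[C:6](C)=[N:7]CC#N`

Both reactions share one molecule, `C[C-:3](C)[N+:8]#[CH:4]`. C3 carries two methyl groups and the formal minus charge, N8 carries the formal plus charge, and C4 sits at the far end, triple-bonded to N8. Both also share the core of the second molecule: C6 with its two methyl groups, double-bonded to N7. I write out one case in full: `C[C-:3](C)[N+:8]#[CH:4].C[C:6](C)=[N:7]CC#N>>C[C:3]1(C)[N:8]=[CH:4][C:6](C)(C)[N:7]1CC#N`. Two bonds form, C4-C6 and C3-N7, and a ring closes. C6-N7 drops to a single bond, and C4-N8 drops from a triple to a double bond.

Only one thing differs, the group on N7. One reactant is `C[C:6](C)=[N:7]CC#N`, with a cyanomethyl group. The other is `C[C:6](C)=[N:7]C(F)(F)F`, with a trifluoromethyl group. N7 is one end of C3-N7, a bond that forms. I place the change directly on a reacting atom.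

That leaves me three questions. What does this swap do to the barrier? Which new bond has come further in each member? What charge sits on the reacting atoms?

I fix the convention now: energies are given in electronic energy at ωB97M-V/def2-TZVP//B3LYP-D3(BJ)/def2-SVP in the gas phase and a barrier is counted from the separated molecules, unless something else is named. I go to the barrier. In the calculation, from the trifluoromethyl member to the cyanomethyl member the barrier in electronic energy above the separated molecules at ωB97M-V/def2-TZVP//B3LYP-D3(BJ)/def2-SVP in the gas phase goes up by 6.6 kcal/mol, from -3.9 kcal/mol to 2.7 kcal/mol.

Now I look at each transition state in turn. For the bonds and atoms, the bond orders are of Wiberg's kind, in the IAO basis and the charges are IAO charges, at B3LYP-D3(BJ)/def2-SVP. I begin with C3-N7, the new bond on the atom that carries the group. At the transition state of the trifluoromethyl member, C3-N7 is less advanced than C4-C6. I turn to the other member. C4-C6 is further along than C3-N7 at the transition state of the cyanomethyl member.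

How far have the two bonds come overall? The mean share of their change in bond order that the two forming bonds have made at the transition state of the cyanomethyl member, 28%, is larger than that at the transition state of the trifluoromethyl member, 20%, and the transition state is early in both members. How evenly do they change? The synchronicity at the transition state of the cyanomethyl member, 0.63, is larger than that at the transition state of the trifluoromethyl member, 0.38.

I check where the step ends before I move on. By the calculation, the reaction energy in electronic energy between the separate, relaxed molecules of the two sides at ωB97M-V/def2-TZVP//B3LYP-D3(BJ)/def2-SVP in the gas phase for the trifluoromethyl member, -67.8 kcal/mol, is lower than that for the cyanomethyl member, -65.0 kcal/mol.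

Now the charges, atom by atom. I start at N7, where the group sits. The charge on N7 at the transition state of the trifluoromethyl member, -0.45 e, is more negative than that at the transition state of the cyanomethyl member, -0.42 e. I go across to C3, the partner of N7 in the new bond. Here the charge on C3 at the transition state of the trifluoromethyl member, 0.16 e, and that at the transition state of the cyanomethyl member, 0.17 e, are about the same. That is the finding for C3, and I leave it there. One reacting atom remains for me, C6, the carbon that starts out double-bonded to N7. The charge on C6 at the transition state of the cyanomethyl member, 0.18 e, is more negative than that at the transition state of the trifluoromethyl member, 0.22 e.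

Does the charge on C6 go along with the barrier here?

In this pair the lower barrier in electronic energy above the separated molecules at ωB97M-V/def2-TZVP//B3LYP-D3(BJ)/def2-SVP in the gas phase goes with the more positive charge on C6 at the transition state.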